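Propene, a methyl group on a carbon-carbon double bond, meets a chain in which an amino group sits on an oxygen that carries a nitroso group: `[CH3:1][CH:3]=[CH2:8].N[O:7][N:4]=O>>N[O:7][CH2:1][CH2:3][CH2:8][N:4]=O`. As drawn, C3-H1, C1-O7 and C8-N4 form, while C1-H1 and O7-N4 break, and the reacting atoms form a ring of six atoms at the transition state. In the calculation, at the reactant end of the path the two partners lie side by side in one complex.

Reactant end of the path, transition state, product end: in that order, the named atoms' IAO charges, at B3LYP-D3(BJ)/def2-SVP, in e: H1 0.14, 0.16, 0.13; C1 -0.39, -0.17, -0.03; O7 -0.18, -0.37, -0.32; N4 0.24, 0.13, 0.09; C8 -0.32, -0.33, -0.17; C3 -0.10, -0.11, -0.24. O7 is the oxygen between the amino nitrogen and the nitroso nitrogen, and among the named atoms O7 has become more negative by 0.19 e on the way to the transition state, more than any other. C1 is the methyl carbon of propene, which gives up H1 and ends as the methylene group bound to O7; among the named atoms C1 has become more positive by 0.22 e on the way to the transition state, more than any other. About half of the shift in charge on the named atoms is done by the transition state.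

Bond by bond, the Wiberg order (IAO basis, at B3LYP-D3(BJ)/def2-SVP) at the reactant end of the path, the transition state, the product end: C3-H1 0.00, 0.46, 0.95; C1-O7 0.00, 0.26, 0.96; C8-N4 0.00, 0.48, 1.00; C1-H1 0.95, 0.40, 0.00; O7-N4 1.02, 0.46, 0.03; C8-C3 1.95, 1.30, 1.00. The hydrogen H1 starts on the methyl carbon and ends on the middle carbon of the alkene, whereas O7 has to reach the carbon that this hydrogen leaves; at the transition state C1-H1, which breaks, has gone through 58% of its change in bond order, the most among the bonds that form or break, and C1-O7, which forms, through 27%, the least. Added up over the changing bonds that end at one atom, the Wiberg orders at the reactant end of the path, at the transition state and at the product end come to: O7 (C1-O7 and O7-N4): 1.02, 0.72, 0.99, lowest at the transition state; C1 (C1-O7 and C1-H1): 0.95, 0.66, 0.96, lowest at the transition state. For this six-membered transfer of the hydrogen, the aminooxy group and the nitroso group, the computed climb is an 82.7 kcal/mol barrier in electronic energy above the separated molecules at ωB97M-V/def2-TZVP//B3LYP-D3(BJ)/def2-SVP in the gas phase.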